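`C[C:7](C)=[CH2:9].FC(F)(F)[C:1](=[O:3])[O:4][OH:5]>>C[C:7]1(C)[CH2:9][O:5]1.FC(F)(F)[C:1]([OH:3])=[O:4]`

`C[C:7](C(F)(F)F)=[CH2:9].FC(F)(F)[C:1](=[O:3])[O:4][OH:5]>>C[C@:7]1(C(F)(F)F)[CH2:9][O:5]1.FC(F)(F)[C:1]([OH:3])=[O:4]`

One class holds both reactions shown: taken from left to right as drawn, either one is an epoxidation of an alkene by a peracid (the Prilezhaev reaction).

The single change between the two structures is one group on C7: the methyl member carries a methyl group there, the trifluoromethyl member a trifluoromethyl group. On the left-hand side of each reaction stand an alkene, with C7 double-bonded to the methylene carbon C9, and the peracid, in which C1 is double-bonded to O3 and single-bonded to O4, with O4 bonded to O5 and O5 to H5. On the right-hand side of each stand an epoxide and trifluoroacetic acid. The epoxide is a three-membered ring. For both members, the right-hand side has three bonds that the left-hand side lacks: C9-O5, C7-O5 and H5-O3. Two bonds are gone: O5-H5 and O5-O4. C9-C7 drops to a single bond, C1-O3 drops to a single bond, and O4-C1 rises to a double bond. O5 belongs to the peracid on the left-hand side and to the ring on the right-hand side. The changed group is bonded to C7 on both sides. On the left-hand side it stands on an alkene carbon whose bonds change. On the right-hand side it stands on the same atom, now a ring carbon bonded to O5, and so it sits next to C9 and O5 across C7. C1, O3, O4 and H5 belong to a separate molecule on both sides, further off from the group.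

Which member has the lower, that is the more negative, reaction energy is said only for differences above 1.0 kcal/mol; the reaction energies compared are electronic ones, from the single level B3LYP-D3(BJ)/def2-SVP; right-hand side less left-hand side, taken between the separate, relaxed molecules of the two sides: that is either member's reaction energy; the same structures, those optimised in the gas phase, are used in both media. The reaction energies in the gas phase are -52.6 kcal/mol (the methyl member) and -51.4 kcal/mol (the trifluoromethyl member); the difference comes to 1.2 kcal/mol, and the lower value belongs to the methyl member. In a conductor-like polarizable continuum model of acetonitrile the methyl member shows a reaction energy of -56.6 kcal/mol, the trifluoromethyl member one of -55.0 kcal/mol, so that the methyl member lies 1.6 kcal/mol lower. On paper, the trifluoromethyl member's reaction forwards and the methyl member's backwards add up to an exchange, whose energy is the trifluoromethyl member's reaction energy less the methyl member's. The step from the gas phase to the conductor-like model of acetonitrile changes the reaction energy of the methyl member by -4.0 kcal/mol and that of the trifluoromethyl member by -3.6 kcal/mol; the difference reads +1.2 kcal/mol in the gas phase and +1.6 kcal/mol in the conductor-like model of acetonitrile and so changes by 0.4 kcal/mol. From 412 reactions of this class 570 pairs were formed and counted: a pair's difference changes by a median of 0.3 kcal/mol, against 2.7 kcal/mol for a reaction energy alone, both as sizes; in eight pairs out of ten the change is 0.8 kcal/mol or less; for the 314 pairs that can be ranked in the gas phase, the ranking in the conductor-like model of acetonitrile is the same in 288, reversed in none and too close to call in 26; that count includes this pair. For a pair of the class that was not counted, no correction is applied: the difference in the gas phase is taken over in the conductor-like model of acetonitrile, and eight times out of ten that misses by 0.8 kcal/mol or less; the lower member stays the lower in 288 of 314 pairs that can be ranked; one reaction energy alone shifts by 2.7 kcal/mol in the median, at least double the 0.3 kcal/mol of a difference; the counts compare one setting with the other and give no verdict on the continuum model. Carried over unchanged, this pair's difference would be off by 0.4 kcal/mol, within the 0.8 kcal/mol allowed; and the methyl member keeps the lower reaction energy from the gas phase to the conductor-like model of acetonitrile.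

How often such an estimate holds was counted on some computed cases of the class; for further cases it may hold less often.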